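`C=[C:7]=[C:8](C)[C:2](N)(N)[O:9]C`

The forecaster reasoned that the two amino groups on C2 would support a positive centre as the carbon-oxygen bond stretches. It pictured the methoxy oxygen as a methoxide-like fragment that should bridge from C2 to C7 over a cationic carbon frame.

What do the drawn structures show? The reactant is `C=[C:7]=[C:8](C)[C:2](N)(N)[O:9]C` and the product is `C=[C:7]([O:9]C)[C:8](C)=[C:2](N)N`. In the reactant O9 is bonded to C2, the carbon that also carries the two amino groups. In the product O9 is bonded to C7, the middle carbon of the former allene. Between the two pictures C2-O9 breaks and C7-O9 forms. C2-C8 rises to a double bond, and C7-C8 drops to a single bond. The four reacting atoms C2, C8, C7 and O9 form a ring at the transition state.

How high did the forecaster put the barrier? The forecaster argued that the charge separation should be well supported by the nitrogen lone pairs. It expected a barrier under what it thought usual for an unassisted shift of this kind.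

What lengths did it give? The forecaster expected both carbon-oxygen distances to be long and close to each other. It reasoned that the cationic fragment would be stabilised before the new bond develops, so the breaking bond should be the shorter of the two.

Where did it place the transition state? The forecaster thought that the energy released would favour an early structure, while the motion demanded of the oxygen should push the other way. Its guess was a central transition state.

What does the saddle point look like? The calculation gives C2-O9 at 2.26 Å and C7-O9 at 2.10 Å at the transition state. On the two lengths side by side: C2-O9 at the transition state, 2.26 Å, is longer than C7-O9, 2.10 Å. The guess that the breaking bond would be the shorter of the two does not hold.

How far has each bond changed there? A word on the quantities used: the charges are IAO charges and the bond orders are of Wiberg's kind, in the IAO basis, at B3LYP-D3(BJ)/def2-SVP on the data set's geometries. The calculation gives a bond order of 0.21 for C2-O9 at the transition state and a bond order of 0.30 for C7-O9. On the share of each change: C2-O9 has made 78% of its change in bond order, and C7-O9 has made 30% of its change in bond order. C2-O9 is further along than C7-O9 at the transition state. For the pair as a whole, on average the two forming and breaking bonds stand at 54% of their change in bond order at the transition state. In the carbon frame the calculation gives a bond order of 1.08 for C2-C8 and a bond order of 1.60 for C7-C8.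

Where does the charge sit? The calculation finds C2 with a charge of 0.37 e, C7 with a charge of 0.14 e and O9 with a charge of -0.61 e.

How high is the barrier? On the convention: barriers are counted from the reactant as the data set optimised it on its own; unless something else is named they are given in electronic energy, in the gas phase, at B3LYP-D3/TZVP. The energies are the RGD1 data set's own, at B3LYP-D3/TZVP; the set assigned the saddle point to this reaction with a trained classifier and reports no path followed from it at a DFT level; bond orders and charges are ours, at B3LYP-D3(BJ)/def2-SVP on the data set's geometries. The data set lists this step in the opposite direction: the side told here as the reactant is the one that it lists as the product, and the barrier told here is counted from the data set's own energies of the saddle point and of that side. The calculation gives a barrier of 40.1 kcal/mol in electronic energy at B3LYP-D3/TZVP in the gas phase (above the reactant as the data set optimised it on its own). For the two sides it gives a reaction energy of -20.3 kcal/mol in electronic energy at B3LYP-D3/TZVP in the gas phase (between the molecules of the two sides, each as the data set optimised it on its own). For the back reaction it gives a reverse barrier in electronic energy at B3LYP-D3/TZVP in the gas phase (above the product as the data set optimised it on its own) that comes to 60.3 kcal/mol.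

What became of the forecast, item by item? On the barrier: the blind forecast of 28.0 kcal/mol for the barrier in electronic energy at B3LYP-D3/TZVP in the gas phase (above the reactant as the data set optimised it on its own) lies 12.1 kcal/mol under the calculated value. On the breaking bond: the blind forecast of 2.05 Å for C2-O9 at the transition state is 0.21 Å shorter than the calculated value. On the forming bond: the forecast of 2.15 Å for C7-O9 is 0.05 Å longer than the calculated value and counts as a hit. On the position of the saddle point: the blind forecast that the transition state would be central holds: the saddle point is central.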